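Let us write up the bonds that have to change in `C[C:7](=[CH2:6])/[CH:5]=[CH:2]\[CH:1]=[CH:4]/[C:9](Cl)=[CH2:11]>>C/[C:7]1=[CH:5]/[CH:2]=[CH:1]\[CH:4]=[C:9](\Cl)[CH2:11][CH2:6]1`. C6-C11 is the one bond that forms, and it joins the two methylene ends of the chain. C6-C7, C5-C2, C1-C4 and C9-C11 each drop to a single bond, while C7-C5, C2-C1 and C4-C9 each rise to a double bond. C7 carries the methyl group and C9 carries the chlorine, and counting round from C6 to C11 through the chain we reach a ring of eight carbon atoms in `C/C1=C/C=C\C=C(\Cl)CC1`. As drawn, from left to right, this step is an 8 pi electrocyclic ring closure of an octatetraene. The barrier is counted from the lowest conformer of the tetraene; the reactant end of the computed path is a coiled form of the chain that lies above that conformer, so a height counted from that end is smaller and is not the barrier of the reaction.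

The saddle point of this step and the minima on both sides are optimised at B3LYP-D3(BJ)/def2-SVP, in gas phase; each other level on our board is a single point on those geometries. Two things are open. How high is the barrier at this saddle point? And how far does that number differ when we change the level and leave the geometries as they are? For our bookkeeping, unless something else is named, barriers are counted from the reactant at its lowest located minimum and given in electronic energy, in the gas phase, at B3LYP-D3(BJ)/def2-SVP.

We start with the shifts, and with the basis set alone: in electronic energy in the gas phase, the change from B3LYP-D3(BJ)/def2-SVP to B3LYP-D3(BJ)/6-31G(d)//B3LYP-D3(BJ)/def2-SVP lowers the barrier, counted from the reactant at its lowest located minimum, by 1.4 kcal/mol. Then we change functional and basis set at once: in electronic energy in the gas phase, the change from B3LYP-D3(BJ)/def2-SVP to PBE0-D3(BJ)/def2-TZVP//B3LYP-D3(BJ)/def2-SVP moves the barrier, counted from the reactant at its lowest located minimum, by 0.7 kcal/mol: the two values count as about the same. Now we write the heights themselves on the board, beginning from the geometry's own level: the barrier in electronic energy above the reactant at its lowest located minimum in the gas phase, always with the saddle point and the minima on both sides as optimised at B3LYP-D3(BJ)/def2-SVP, comes to 7.3 kcal/mol at B3LYP-D3(BJ)/def2-SVP, 5.9 kcal/mol at B3LYP-D3(BJ)/6-31G(d) and 6.6 kcal/mol at PBE0-D3(BJ)/def2-TZVP.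

What energy separates the open chain and the closed ring? The ring closure comes out with a -19.4 kcal/mol reaction energy at B3LYP-D3(BJ)/def2-SVP in the gas phase, in electronic energy, between the reactant and the product, each at its lowest located minimum. Beside it we write a -20.2 kcal/mol reaction energy at B3LYP-D3(BJ)/6-31G(d)//B3LYP-D3(BJ)/def2-SVP in the gas phase, in electronic energy, between the reactant and the product, each at its lowest located minimum. The final entry on our board is a -22.8 kcal/mol reaction energy at PBE0-D3(BJ)/def2-TZVP//B3LYP-D3(BJ)/def2-SVP in the gas phase, in electronic energy, between the reactant and the product, each at its lowest located minimum.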